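Exam question: in the reaction `O=S(=O)(c1ccccc1)[N:8]=[N+:5]=[N-:7].C[C:9]([N+](=O)[O-])=[CH2:6]>>C[C@:9]1([N+](=O)[O-])[N:7]=[N:5][N:8](S(=O)(=O)c2ccccc2)[CH2:6]1`, which bonds change, between which atoms, and what does each reacting atom bear at the end?

In the azide `O=S(=O)(c1ccccc1)[N:8]=[N+:5]=[N-:7]`, N8 carries the benzenesulfonyl group through its sulfur atom and stands at one end of a chain of three nitrogens. N5, in the middle of that chain, bears the formal positive charge. N7, at the other end, bears the formal negative charge and has no substituent. In the alkene `C[C:9]([N+](=O)[O-])=[CH2:6]`, C9 carries a methyl group and a nitro group, whereas C6 is a methylene end with two hydrogens.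

The step drawn here, read from left to right, is a 1,3-dipolar cycloaddition of an azide to an alkene.

The two ends of the nitrogen chain meet the two carbons of the alkene, and two bonds form. N8-C6 joins the nitrogen that holds the sulfonyl group to the methylene end. N7-C9 joins the bare terminal nitrogen to the carbon that holds the methyl and nitro groups. The azide's N8-N5 drops to a single bond, and the alkene's C6-C9 drops to a single bond. N7-N5 is drawn double on both sides of the arrow. Every atom of the two reactants stands in the product, and the phenyl ring, the sulfonyl oxygens, the methyl group and the nitro group keep their drawn connections. At the saddle point the reacting atoms N8, N5, N7, C9 and C6 form a ring of five atoms.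

The product `C[C@:9]1([N+](=O)[O-])[N:7]=[N:5][N:8](S(=O)(=O)c2ccccc2)[CH2:6]1` holds one new five-membered ring, closed by the two new bonds. In it the sulfonyl group stands on a ring nitrogen, C9 is a stereocentre bearing methyl, nitro, N7 and C6, and N5 and N7 carry formal charges of zero.

B3LYP-D3(BJ)/def2-SVP for energies, geometries and harmonic frequencies alike, ideal gases at 298.15 K and 1 atm each; in this class two molecules meet at the saddle point, and barriers count from the separated molecules. A Gibbs free energy of activation adds to the electronic barrier the changes in zero-point energy, thermal enthalpy and, times minus the temperature, entropy. In electronic energy 10.7 kcal/mol, in free energy 25.9 kcal/mol: this reaction's correction comes to +15.2 kcal/mol. By itself the entropy term is +14.6 kcal/mol: two molecules that moved freely are one unit at the saddle point, and that motion is now vibration. 470 reactions of the class are counted: their median correction is +13.9 kcal/mol, and four of five run from +12.9 kcal/mol to +15.1 kcal/mol; here it lies over that range. Adding 13.9 kcal/mol to the electronic barrier of each of these reactions gave the one in free energy to within 1.2 kcal/mol in at least four cases in five: the margin to keep. For this reaction the sum is 24.6 kcal/mol, the computed barrier 25.9 kcal/mol: a gap of 1.3 kcal/mol, outside the margin.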